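The bonds to be made and broken can be read off the reaction as drawn, `CCC[S:7][O:6][CH2:4][C:8]#[C:1]C>>CCC[S@@:7]([C:1](C)=[C:8]=[CH2:4])=[O:6]`: C1-S7 forms and C4-O6 breaks. The drawing shows further bonds changing around these two. C8-C4 rises to a double bond, and O6-S7 rises to a double bond. C1-C8 is triple in the reactant and double in the product. The propyl group stays on S7 and the methyl group stays on C1.

As drawn, from left to right, this step is a [2,3]-sigmatropic rearrangement of a propargylic sulfenate to an allenyl sulfoxide.

At the transition state, C1, C8, C4, O6 and S7 form a ring of five atoms. How high does that saddle point lie? Any answer needs a stated convention: the level is ωB97M-V/def2-TZVP//B3LYP-D3(BJ)/def2-SVP in the gas phase and the energies are given in electronic energy, unless something else is named; a barrier is counted from the reactant at its lowest located minimum. On that footing the step faces a 23.9 kcal/mol barrier in electronic energy above the reactant at its lowest located minimum at ωB97M-V/def2-TZVP//B3LYP-D3(BJ)/def2-SVP in the gas phase.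

Is that the only figure for this saddle point? What happens to it when the structures are kept and the method for the energy is replaced? On the geometries optimised at B3LYP-D3(BJ)/def2-SVP, the saddle point's and those of the minima on both sides, the barrier in electronic energy above the reactant at its lowest located minimum in the gas phase comes to 22.1 kcal/mol at B3LYP-D3(BJ)/def2-SVP, 16.8 kcal/mol at B3LYP-D3(BJ)/def2-TZVP, 23.4 kcal/mol at PBE0-D3(BJ)/def2-SVP, 25.8 kcal/mol at ωB97X-D/6-311+G(d,p) and 23.9 kcal/mol at ωB97M-V/def2-TZVP.

How does each of these stand against the level that supplied the geometries? Take the comparison that keeps the functional and replaces the basis set: in electronic energy in the gas phase, the change from B3LYP-D3(BJ)/def2-SVP to B3LYP-D3(BJ)/def2-TZVP//B3LYP-D3(BJ)/def2-SVP lowers the barrier, counted from the reactant at its lowest located minimum, by 5.3 kcal/mol. Now keep the basis set and replace the functional: in electronic energy in the gas phase, the change from B3LYP-D3(BJ)/def2-SVP to PBE0-D3(BJ)/def2-SVP//B3LYP-D3(BJ)/def2-SVP raises the barrier, counted from the reactant at its lowest located minimum, by 1.3 kcal/mol. One further comparison replaces both of them: in electronic energy in the gas phase, the change from B3LYP-D3(BJ)/def2-SVP to ωB97X-D/6-311+G(d,p)//B3LYP-D3(BJ)/def2-SVP raises the barrier, counted from the reactant at its lowest located minimum, by 3.7 kcal/mol.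

What does a surrounding continuum do to the same saddle point? Two of the models describe one solvent: going from the gas phase to a conductor-like polarizable continuum model of acetonitrile at B3LYP-D3(BJ)/def2-SVP, in electronic energy, moves the barrier, counted from the reactant at its lowest located minimum, by 0.2 kcal/mol, which counts as about the same, and going from the gas phase to the SMD (solvation model based on density) continuum model of acetonitrile at B3LYP-D3(BJ)/def2-SVP, in electronic energy, moves the barrier, counted from the reactant at its lowest located minimum, by 0.8 kcal/mol, which counts as about the same. The other two describe a second solvent: going from the gas phase to a conductor-like polarizable continuum model of toluene at B3LYP-D3(BJ)/def2-SVP, in electronic energy, moves the barrier, counted from the reactant at its lowest located minimum, by 0.1 kcal/mol, which counts as about the same, and going from the gas phase to the SMD (solvation model based on density) continuum model of toluene at B3LYP-D3(BJ)/def2-SVP, in electronic energy, moves the barrier, counted from the reactant at its lowest located minimum, by 0.8 kcal/mol, which counts as about the same.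

One question remains: where does the path end, once `C[C:1]#[C:8][CH2:4][O:6][S:7]CCC` has become `[CH2:4]=[C:8]=[C:1](C)[S@@:7](=[O:6])CCC`, with sulfur bound to C1 and the C4-O6 link gone?

The calculation shows a reaction energy of -2.4 kcal/mol in electronic energy between the minima at the two ends of the path at ωB97M-V/def2-TZVP//B3LYP-D3(BJ)/def2-SVP in the gas phase.

It also shows a reaction energy of 6.3 kcal/mol in electronic energy between the minima at the two ends of the path at B3LYP-D3(BJ)/def2-SVP in the gas phase.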